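`CO[C@:4]12[CH:6]=[CH:8][C@H:5]([C:1](=O)[O:9]1)[CH:11]=[C:2]2SC`

The bridgehead C4 carries a methoxy group and is bonded to O9 of the bridge. Its neighbour C2 carries a methylthio group. The other bridgehead, C5, bears a hydrogen and is bonded to the carbonyl carbon C1, and C1 is bonded to O9, so a two-atom bridge spans C4 and C5. The step as drawn is `CO[C@:4]12[CH:6]=[CH:8][C@H:5]([C:1](=O)[O:9]1)[CH:11]=[C:2]2SC>>CO[c:4]1[cH:6][cH:8][cH:5][cH:11][c:2]1SC.O=[C:1]=[O:9]`. The step drawn here, read from left to right, is a retro-Diels-Alder loss of carbon dioxide from the bicyclic adduct of a 2-pyrone and an alkyne. Two bonds break, C5-C1 and C4-O9. The bridge leaves as carbon dioxide, `O=C=O`, and the rest of the skeleton becomes the benzene ring of `COc1ccccc1SC`.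

The forecaster reasoned that the lone pairs of the methoxy oxygen would ease the breaking of C4-O9. It reasoned that the methylthio group on C2 would also donate into the forming ring. The forecaster judged that this polarization would lower the barrier relative to an unsubstituted parent. Formation of the benzene ring and release of carbon dioxide should make the step strongly downhill on the electronic surface. The forecaster reasoned that the new pi bond of carbon dioxide and the aromatic stabilization would more than repay the loss of two sigma bonds.

The level is ωB97M-V/def2-TZVP//B3LYP-D3(BJ)/def2-SVP in the gas phase and the energies are given in electronic energy, unless something else is named; a barrier is counted from the reactant at its lowest located minimum. The calculation finds a 13.1 kcal/mol barrier in electronic energy above the reactant at its lowest located minimum at ωB97M-V/def2-TZVP//B3LYP-D3(BJ)/def2-SVP in the gas phase. The blind forecast of 24.0 kcal/mol for the barrier in electronic energy above the reactant at its lowest located minimum at ωB97M-V/def2-TZVP//B3LYP-D3(BJ)/def2-SVP in the gas phase came out 10.9 kcal/mol too high.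

Zero-point energy comes next, with a 12.1 kcal/mol barrier in electronic energy with zero-point energy above the reactant at its lowest located minimum at ωB97M-V/def2-TZVP//B3LYP-D3(BJ)/def2-SVP in the gas phase. The enthalpy profile has a 12.1 kcal/mol barrier in enthalpy above the reactant at its lowest located minimum at ωB97M-V/def2-TZVP//B3LYP-D3(BJ)/def2-SVP in the gas phase. Going from electronic energy to enthalpy at B3LYP-D3(BJ)/def2-SVP in the gas phase moves the barrier, counted from the reactant at its lowest located minimum, by 1.0 kcal/mol, which counts as about the same. The harmonic free energy comes to a 12.0 kcal/mol barrier in free energy (harmonic, 1 atm) above the reactant at its lowest located minimum at ωB97M-V/def2-TZVP//B3LYP-D3(BJ)/def2-SVP in the gas phase. Treating the low modes after Grimme gives a 12.0 kcal/mol barrier in free energy (low modes after Grimme, 1 atm) above the reactant at its lowest located minimum at ωB97M-V/def2-TZVP//B3LYP-D3(BJ)/def2-SVP in the gas phase. Going from electronic energy to free energy (low modes after Grimme, 1 atm) at B3LYP-D3(BJ)/def2-SVP in the gas phase lowers the barrier, counted from the reactant at its lowest located minimum, by 1.1 kcal/mol.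

The standard state of a free energy for dissolved species is a fixed reference concentration, whereas a gas is commonly referred to a fixed pressure. On the concentration scale the harmonic treatment has a 12.0 kcal/mol barrier in free energy (harmonic, 1 M) above the reactant at its lowest located minimum at ωB97M-V/def2-TZVP//B3LYP-D3(BJ)/def2-SVP in the gas phase. The Grimme treatment on that scale has a 12.0 kcal/mol barrier in free energy (low modes after Grimme, 1 M) above the reactant at its lowest located minimum at ωB97M-V/def2-TZVP//B3LYP-D3(BJ)/def2-SVP in the gas phase. Going from electronic energy to free energy (low modes after Grimme, 1 M) at B3LYP-D3(BJ)/def2-SVP in the gas phase lowers the barrier, counted from the reactant at its lowest located minimum, by 1.1 kcal/mol.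

The path ends at a reaction energy of -44.1 kcal/mol in electronic energy between the minima at the two ends of the path at ωB97M-V/def2-TZVP//B3LYP-D3(BJ)/def2-SVP in the gas phase. The same path shows a reaction energy of -51.1 kcal/mol in electronic energy between the minima at the two ends of the path at B3LYP-D3(BJ)/def2-SVP in the gas phase. The step also has a reaction energy of -39.3 kcal/mol in electronic energy between the separate, relaxed molecules of the two sides at ωB97M-V/def2-TZVP//B3LYP-D3(BJ)/def2-SVP in the gas phase. The blind forecast of -48.0 kcal/mol for the reaction energy in electronic energy between the separate, relaxed molecules of the two sides at ωB97M-V/def2-TZVP//B3LYP-D3(BJ)/def2-SVP in the gas phase came out 8.7 kcal/mol too low.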